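Before any estimate is trusted, it pays to ask what it rests on. The forecaster could see the drawn structures, the list of bonds that change, the level and the medium; it could see no number of the calculation, neither an energy nor a length.

The reactant is `C=[C:5]1[C:4](=C)[N:2](C)[C:3]1=O`. Its four-membered ring runs through N2, C3, C5 and C4. N2 carries a methyl group, C3 carries the carbonyl oxygen, and C4 and C5 each carry an exocyclic methylene. C3-C5 breaks and N2-C4 breaks. N2-C3 rises to a double bond, and C4-C5 rises to a double bond. The products are the two molecules `CN=C=O` and `C=C=C=C`.

What can be reasoned from that much? The forecaster reasoned that a ring with two exocyclic double bonds should open at a reduced cost. It expected both departing pieces to be stabilised as they form. The forecaster concluded that the barrier should stand below that of unactivated rings of this kind. It expected the two breaking bonds to make unequal progress. The forecaster reasoned that breaking C3-C5 would leave a nitrogen-stabilised centre at C3 and an allyl-like system over C5 and C4. C3-C5 should then be the longer of the two at the saddle point. N2-C4 should lag, since the nitrogen lone pair would still be partly tied into amide-type conjugation. The forecaster judged that stabilisation on both sides should put the saddle point near the middle of the path.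

Now the questions go to the calculation, one at a time. Is there one pass between the ring and the two fragments? The path has a single stage, and the saddle point carries a single imaginary frequency of 562i cm-1.

Energies come next, and they need a convention. The level is ωB97M-V/def2-TZVP//B3LYP-D3(BJ)/def2-SVP in the gas phase and the energies are given in electronic energy, unless something else is named; a barrier is counted from the minimum at the reactant end of the path. What does the step cost from end to end? The balance of the step is a reaction energy of 36.1 kcal/mol in electronic energy between the minima at the two ends of the path at ωB97M-V/def2-TZVP//B3LYP-D3(BJ)/def2-SVP in the gas phase. And how high is the pass itself? The climb is a 77.5 kcal/mol barrier in electronic energy above the minimum at the reactant end of the path at ωB97M-V/def2-TZVP//B3LYP-D3(BJ)/def2-SVP in the gas phase. The blind forecast of 38.0 kcal/mol for the barrier in electronic energy above the minimum at the reactant end of the path at ωB97M-V/def2-TZVP//B3LYP-D3(BJ)/def2-SVP in the gas phase was 39.5 kcal/mol too low.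

The next thing to know is where the atoms stand at that pass. On the carbonyl side of the ring, the path begins with C3-C5 measuring 1.52 Å at the reactant end of the path and reaches C3-C5 measuring 1.82 Å at the transition state. The forecast of 2.20 Å for C3-C5 was 0.38 Å too long. The nitrogen side needs the same pair of numbers: the path begins with N2-C4 measuring 1.42 Å at the reactant end of the path and reaches N2-C4 measuring 2.46 Å at the transition state. The forecast of 1.85 Å for N2-C4 was 0.61 Å too short.

Which motion carries the molecule across the pass? Of the stretching of the two breaking bonds in the imaginary mode, C3-C5 makes up 82%.

Distances need a second measure beside them. By bond order is meant the Wiberg bond order in the IAO basis, by charge the IAO charge, at B3LYP-D3(BJ)/def2-SVP. What remains of the breaking bonds at the saddle point? The structure there has a C3-C5 bond order of 0.50 at the transition state and an N2-C4 bond order of 0.09. And the two bonds that gain order? The same structure has an N2-C3 bond order of 1.60 and a C4-C5 bond order of 1.50.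

Does charge move while this happens? For N2 the calculation pairs a charge of -0.16 e on N2 at the reactant end of the path with a charge of -0.45 e on N2 at the transition state. For C4 the pair is a charge of 0.11 e on C4 at the reactant end of the path and a charge of 0.21 e on C4 at the transition state.

How far has each breaking bond travelled toward the products? C3-C5 has covered 47% of the way to its product bond order at the transition state. N2-C4 has covered 91% of the way to its product bond order. At the transition state, N2-C4 is further along than C3-C5. The blind forecast that N2-C4 would lag does not hold. Over both bonds, the two breaking bonds have made 69% of their change in bond order on average at the transition state.

Where, then, does the saddle point stand on the path? The blind forecast that the transition state would be central does not hold: the saddle point is late.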